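`O=c1c([n:7][c:8]2c(nc[cH:6][c:3]2-[c:1]2[c:5](cc(c([cH:9]2)C#N)C)[Cl:10])n1[C@@H](C1CC1)CC)C`
`Nc1[cH:11][c:14]([c:18]2c(c1)N(C(=O)N[CH2:20]2)c1c(Cl)cccc1Cl)-[c:12]1[c:17]([Cl:15])ccc[cH:13]1`

We start at the board with a pyridine ring fused to a pyrazinone ring, the pyrazinone carrying a methyl group, a carbonyl group, and on its nitrogen a carbon that holds an ethyl group and a cyclopropyl ring; a single bond C3-C1 joins the pyridine ring to a benzene ring with a chlorine, a methyl group and a cyano group: `O=c1c([n:7][c:8]2c(nc[cH:6][c:3]2-[c:1]2[c:5](cc(c([cH:9]2)C#N)C)[Cl:10])n1[C@@H](C1CC1)CC)C`, molecule A. Beside it we draw a benzene ring with an amino group, fused to a cyclic urea whose nitrogen holds a dichlorophenyl ring; a single bond C12-C14 joins that fused benzene ring to a chlorophenyl ring: `Nc1[cH:11][c:14]([c:18]2c(c1)N(C(=O)N[CH2:20]2)c1c(Cl)cccc1Cl)-[c:12]1[c:17]([Cl:15])ccc[cH:13]1`, molecule B.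

In each the step is a rotation around the bond that joins two aromatic rings, through the plane. We trace that path on the board: the same bonds at start and end, one ring swinging against the other, and every geometry and energy taken from a single place. Both energies and geometries were produced by a neural network potential named OrbMol v2.

Before any number, we write down who stands at each hinge. Of the four atoms beside the axis of molecule A, C8 belongs to a fused ring, C6 bears a hydrogen, C5 bears a chlorine and C9 bears a hydrogen. Next to the axis of molecule B, C17 bears a chlorine, C13 bears a hydrogen, C18 belongs to a fused ring and C11 bears a hydrogen. Set side by side, the two hinges carry the same set of neighbours. What differs stands one atom further out: the fusion carbon C8 bears the ring nitrogen N7, and the fusion carbon C18 bears a methylene group carrying H20.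

We now push the benzene ring of molecule A through the plane of the pyridine ring and watch both edges at once. Going through the plane brings C8 of molecule A past C9 and C6 past C5. The twist about C3-C1 of molecule A goes from about 65° in the form it leaves to 0° in the transition state and to about 65° in the form it reaches. What meets on each edge at the top? Where C8 of molecule A passes C9, N7···H9 closes to 1.94 Å at the saddle point. Where C6 of molecule A passes C5, the nearest approach is H6···Cl10 at 2.21 Å. Then we check the hinge itself. In the form it leaves C3-C1 of molecule A is 1.48 Å, at the saddle point 1.51 Å, in the form it reaches 1.48 Å. The angle C3-C1-C5 of molecule A goes from 123° in the form it leaves to 127° at the saddle point and to 123° in the form it reaches.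

Next we swing the chlorophenyl ring through the plane of its fused partner, keeping the same questions in view. At the saddle point C17 of molecule B faces C11 and C13 faces C18. The twist of one ring against the other of molecule B is about 75° in the form it leaves, 6° in the transition structure and about 75° in the form it reaches. What do the two edges hold there? Where C17 of molecule B passes C11, Cl15···H11 closes to 2.21 Å at the saddle. On the edge where C13 of molecule B faces C18, the closest contact at the saddle point is H13···H20 at 1.77 Å. The hinge gets the same check. C12-C14 of molecule B moves from 1.49 Å through 1.52 Å at the saddle to 1.49 Å. At the saddle point the angle C12-C14-C18 of molecule B comes to 125°; it is 121° in the form it leaves and 120° in the form it reaches.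

The potential aims to copy ωB97M-V with def2-TZVPD. With both paths drawn, we turn to the energies. Values are gas-phase electronic energy, counted from the starting minimum. We read a climb of 13.1 kcal/mol to the saddle point for molecule A and a barrier of 21.9 kcal/mol for molecule B. Each barrier comes from one starting conformer only. The end of molecule A lies at 0.0 kcal/mol against the start, which counts as level. The end of molecule B lies at 0.8 kcal/mol against the start, which counts as level. One transition state was located in each molecule, and more may exist. Which molecule asks the higher toll? The barrier of molecule B is 8.8 kcal/mol higher than that of molecule A. We look back at the full drawings: the cyano group, the cyclopropyl ring, the urea and the dichlorophenyl ring all sit away from the hinge. These molecules differ in more than the groups beside the axis.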